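Let us walk one ring opening from end to end, and you start with me at the reactant end, where every bond is still as drawn. The reactant is `C=[C:9]1[CH-:3][C:8](C)(C)[NH2+:6]1`. Count the ring: N6, C9, C3 and C8, four atoms. N6 is an ammonium nitrogen with two hydrogens and a formal positive charge, and it is bonded to C9 on one side and to C8 on the other. C8 carries two methyl groups. C3 has one hydrogen and the formal negative charge, and it sits between C8 and C9. C9 also holds a methylene group outside the ring through a double bond.

Now look at the product, `C=[C:9]([CH:3]=[C:8](C)C)[NH2:6]`. The ring is gone and no formal charges are left. What had to happen? C8-N6 breaks, and N6 stays on C9 as an amino group. C8-C3 rises to a double bond. The reacting atoms are the four ring atoms themselves, so the transition state has the shape of a ring of four.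

That leaves you with questions that the drawings cannot settle. How high is the climb? Where on the way does the transition state lie? How long is C8-N6 at each place we stop, and how much bond is left in it?

Two conventions, and then we move. For the bonding, bond orders are Wiberg bond orders in the IAO basis and charges are IAO charges. For the energies, energies are given in electronic energy at B3LYP-D3(BJ)/def2-SVP in the gas phase, unless something else is named, and a barrier is counted from the minimum at the reactant end of the path.

Our opening stop lies close to the start of the stretch, and the thing to watch is the link between the ammonium nitrogen and the carbon with the two methyl groups: the calculation finds that at 4% of the stretch of the path in which the bonds change the electronic energy at B3LYP-D3(BJ)/def2-SVP in the gas phase is 3.7 kcal/mol above the minimum at the reactant end of the path, with C8-N6 at 1.65 Å (bond order 0.80).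

Keep your eye on that same link as we go on. Where is the top? The calculation says that the transition state comes at 29% of the stretch of the path in which the bonds change. How does that place rank? Here judged by how far the bond changes have come, the transition state is early. And how far along is the breaking bond itself? According to the calculation, C8-N6 is half changed at 40% of the stretch of the path in which the bonds change. Does the path pause anywhere between its two ends? In the calculation the path has a single stage.

Now the height. For the top of the path the calculation gives a 7.6 kcal/mol barrier in electronic energy above the minimum at the reactant end of the path at B3LYP-D3(BJ)/def2-SVP in the gas phase. On the same geometries, the second method yields a 9.6 kcal/mol barrier in electronic energy above the minimum at the reactant end of the path at ωB97M-V/def2-TZVP//B3LYP-D3(BJ)/def2-SVP in the gas phase.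

One stop remains, at the far end of the stretch. Look once more at the distance between nitrogen and the dimethyl carbon, and at what remains of the bond between them: the calculation finds that at 100% of the stretch of the path in which the bonds change the electronic energy at B3LYP-D3(BJ)/def2-SVP in the gas phase is -19.7 kcal/mol above the minimum at the reactant end of the path, with C8-N6 at 2.38 Å (bond order 0.05).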